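In `CC(=O)OCC1(C)C[C:7](=[O+:3][O-:1])C1>>CC(=O)OCC1(C)C[C:7]2(C1)[O:3][O:1]2`, the reacting atoms are C7, O3 and O1: C7 stands double-bonded to O3, O3 carries a formal positive charge and is singly bonded to O1, and O1 carries a formal negative charge. The step drawn here, read from left to right, is a closure of a carbonyl oxide to a dioxirane. The reactant is a cyclobutane, a four-membered ring of carbon atoms, and the carbon of the carbonyl oxide is one of its ring members. The ring carbon across from that member is quaternary and bears a methyl group and a methylene group, and this methylene group is tied through oxygen to an acetyl group, which makes an acetate ester. The product is a spiro compound in which a three-membered dioxirane ring and the cyclobutane share one carbon atom. C7 is that shared carbon, and O3 and O1 are the two ring oxygens of the dioxirane. On the product side C7-O1 is the new bond. C7-O3 drops to a single bond. No bond of the reactant is gone in the drawing. The formal charges on O3 and O1 are absent from the product, which is drawn neutral. Throughout this class one molecule becomes another; a reaction energy here is the product side's energy less the reactant side's, taken between the reactant and the product, each at its lowest located minimum; energies, geometries and harmonic frequencies alike come from B3LYP-D3(BJ)/def2-SVP, gas phase. In electronic energy the reaction energy is -19.4 kcal/mol, with zero-point energy -19.1 kcal/mol: this step's correction comes to +0.3 kcal/mol. The correction is a change in zero-point energy, the energy that every vibration keeps even at absolute zero: no molecule is gained or lost here, so the correction reflects stiffer or softer vibrations, not more or fewer of them. Whatever the class, over 17,607 computed steps in which one molecule becomes another, the largest with 26 non-hydrogen atoms, the corrections have their median at 0.0 kcal/mol; -0.9 kcal/mol to +1.9 kcal/mol holds four in five; for a step whose class is not counted, that gives the rule by the count of molecules: the electronic reaction energy as it stands, margin 1.9 kcal/mol. For the 32 steps counted in this class alone the correction has a median of +0.6 kcal/mol and spans +0.3 kcal/mol to +0.8 kcal/mol in four cases of five; the step told here stands at the lower end of that range. With the class known, add 0.6 kcal/mol to a further step's electronic reaction energy to get the one with zero-point energy, with a margin of 0.3 kcal/mol, that range's farthest reach from its median, which covers at least four in five of the counted steps; such a margin covers the correction alone and says nothing of how accurate either reaction energy is. On this step the rule by the count of molecules adds nothing: -19.4 kcal/mol against -19.1 kcal/mol computed, 0.3 kcal/mol apart, inside the count's margin of 1.9 kcal/mol. The class's rule, worked likewise: -19.4 kcal/mol plus 0.6 kcal/mol gives -18.8 kcal/mol, and that lies 0.3 kcal/mol from the computed -19.1 kcal/mol, inside the class's margin of 0.3 kcal/mol; here the two rules come equally near.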